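Let us start with what stands on the reacting atoms. In `[CH2:3]=[S+:1][O-:4]` the sulfur S1 carries a methylene end, C3, through a double bond, and an oxygen, O4; as drawn, S1 bears the positive formal charge and O4 the negative one. In `[CH:7]#[C:9]C(C)=O` the triple bond runs between C7, which carries a hydrogen, and C9, which carries the acetyl group. Two bonds form: C3-C7 and O4-C9. C3-S1 drops to a single bond, and C7-C9, triple on the left of the arrow, is a double bond in `CC(=O)[C:9]1=[CH:7][CH2:3][S:1][O:4]1`. The drawn product has a five-membered ring made of S1, O4, C9, C7 and C3. At the saddle point the reacting atoms form a ring of five atoms.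

We have this saddle point and the minima on both sides optimised at B3LYP-D3(BJ)/def2-SVP, and every other level we use is a single point on those geometries. How high is the barrier at the geometry's own level? What does each of the other levels give for these same structures?

The level is B3LYP-D3(BJ)/def2-SVP in the gas phase and the energies are given in electronic energy, unless something else is named; a barrier is counted from the separated molecules. The calculation gives a barrier of 6.6 kcal/mol in electronic energy above the separated molecules at B3LYP-D3(BJ)/def2-SVP in the gas phase. For the step as a whole, it finds a reaction energy of -70.3 kcal/mol in electronic energy between the separate, relaxed molecules of the two sides at B3LYP-D3(BJ)/def2-SVP in the gas phase.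

Let us stay with one functional and go through the basis sets. The first single point yields a barrier of 6.0 kcal/mol in electronic energy above the separated molecules at B3LYP-D3(BJ)/6-31G(d)//B3LYP-D3(BJ)/def2-SVP in the gas phase. Beside it stands a reaction energy of -69.2 kcal/mol in electronic energy between the separate, relaxed molecules of the two sides at B3LYP-D3(BJ)/6-31G(d)//B3LYP-D3(BJ)/def2-SVP in the gas phase. Going from B3LYP-D3(BJ)/def2-SVP to B3LYP-D3(BJ)/6-31G(d)//B3LYP-D3(BJ)/def2-SVP, in electronic energy in the gas phase, moves the barrier, counted from the separated molecules, by 0.5 kcal/mol, which counts as about the same.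

The next basis set brings a barrier of 13.2 kcal/mol in electronic energy above the separated molecules at B3LYP-D3(BJ)/def2-TZVP//B3LYP-D3(BJ)/def2-SVP in the gas phase. With it we compute a reaction energy of -50.6 kcal/mol in electronic energy between the separate, relaxed molecules of the two sides at B3LYP-D3(BJ)/def2-TZVP//B3LYP-D3(BJ)/def2-SVP in the gas phase. Going from B3LYP-D3(BJ)/def2-SVP to B3LYP-D3(BJ)/def2-TZVP//B3LYP-D3(BJ)/def2-SVP, in electronic energy in the gas phase, raises the barrier, counted from the separated molecules, by 6.6 kcal/mol.

Now we turn to the other functionals, and we take the basis set of the optimisation again. Here the calculation has a barrier of 12.2 kcal/mol in electronic energy above the separated molecules at ωB97X-D/def2-SVP//B3LYP-D3(BJ)/def2-SVP in the gas phase. The step comes out with a reaction energy of -74.1 kcal/mol in electronic energy between the separate, relaxed molecules of the two sides at ωB97X-D/def2-SVP//B3LYP-D3(BJ)/def2-SVP in the gas phase. Going from B3LYP-D3(BJ)/def2-SVP to ωB97X-D/def2-SVP//B3LYP-D3(BJ)/def2-SVP, in electronic energy in the gas phase, raises the barrier, counted from the separated molecules, by 5.6 kcal/mol.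

One level remains on the board, and it gives a barrier of 16.9 kcal/mol in electronic energy above the separated molecules at M06-2X/def2-TZVP//B3LYP-D3(BJ)/def2-SVP in the gas phase. Its figure for the step is a reaction energy of -56.8 kcal/mol in electronic energy between the separate, relaxed molecules of the two sides at M06-2X/def2-TZVP//B3LYP-D3(BJ)/def2-SVP in the gas phase. Going from B3LYP-D3(BJ)/def2-SVP to M06-2X/def2-TZVP//B3LYP-D3(BJ)/def2-SVP, in electronic energy in the gas phase, raises the barrier, counted from the separated molecules, by 10.3 kcal/mol.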